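We begin with the bonds that change in this nickel alkyl bromide: `[Ni:3](<-[P:1](c1ccccc1)(C)C)([CH2:2][CH2:4]c1ccc2nc(SC)c(/c(=N\[H])n2c1)S(=O)(c1ccccc1)=O)[Br:6]>>[NiH:3]<-1(<-[P:1](C)(C)c2ccccc2)([Br:6])<-[CH:4](=[CH2:2]1)c1ccc2n(c1)/c(=N/[H])c(c(n2)SC)S(=O)(=O)c1ccccc1`. In the drawing Ni3-H4 forms, and C4-H4 breaks; C4 joins Ni3 as part of the bound alkene. What happens here is the loss of a beta hydrogen from a nickel alkyl to the metal. Arrows mark ligand atoms that lend electrons to the metal, and neighbouring carbons with arrows are held side-on as one unit. The ligands on Ni3 at the start include dimethylphenylphosphine and bromide, and C4 carries a fused bicyclic heteroaromatic ring bearing a phenyl sulfone, a methylthio group and an imine. In that ring the imine carbon is bonded to the sulfone carbon, and the methylthio carbon comes next along the ring, bonded to a ring nitrogen. We keep our eyes on Ni3, C2, C4 and H4, the atoms at the centre of the step. At the start H4 and C4 are held by Ni3 in an agostic contact, which the drawing omits. Behind both geometries and energies stands the neural network potential OrbMol v2. The complex was taken as a singlet throughout.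

The forecaster was given the drawing, the kind of step, the method and a note on the starting form, but no number. The forecaster took the open site on nickel to be already filled by the agostic contact from C4-H4, with much of the approach made and with no ligand needing to leave, and it looked for a small barrier inside a tight arrangement. It set the growing hydride opposite the bromide, a weak donor, rather than opposite the phosphine, and judged that placement good for both the saddle and the product. C2 stayed opposite P1 as it became an olefin end, which seemed comfortable as well. The electron-poor fused ring with its sulfone was thought to help the departing hydrogen little, perhaps even to hinder it. Its conjugation with the forming double bond, however, was expected to help the energy of the end modestly and to make the olefin a better acceptor for electron-rich nickel. Bonds from nickel to hydrogen and to carbon seemed weak enough that the olefin hydride should still lie slightly above the agostic alkyl. The saddle was therefore placed late and just above the product, with the bond from nickel to hydrogen almost fully formed, a little longer than in a finished hydride and clearly shorter than in the agostic contact.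

Now we put the lengths on the board. How far has H4 travelled already? In the reactant form C4-H4 is 1.22 Å, and in the reactant form Ni3-C4 comes to 2.09 Å. Ni3-H4 is 1.61 Å in the reactant form, 1.44 Å at the transition state and 1.45 Å in the product form. The guess of 1.48 Å for Ni3-H4 in the transition state lay 0.04 Å too long. No length is given for C4-H4 in the transition structure, where the method is less sure. We write down the rest of the frame around the metal. In the reactant form Ni3-C2 is 1.88 Å, at the transition state 2.01 Å, and at the saddle point C2-C4 stands at 1.39 Å; it is 1.48 Å in the reactant form and 1.36 Å in the product form. Ni3-P1 is 2.24 Å in the reactant form, 2.17 Å at the saddle point and 2.12 Å in the product form, and Ni3-Br6 measures 2.33 Å at the saddle, against 2.28 Å in the reactant form and 2.35 Å in the product form. On Ni3, C2 lies opposite P1 at the start and the former H4 opposite Br6 at the end; rearranged forms were not examined.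

Then we turn to the energies. OrbMol v2 aims to copy ωB97M-V/def2-TZVPD; a small network taught at that level on like steps corrected its electronic energies. Now we climb from the alkyl to the transition state. Gas-phase electronic energy is meant, counted from the starting form, unless said otherwise. We read a 3.5 kcal/mol barrier in electronic energy off the board. A single starting conformer underlies the barrier. The guess of 6.0 kcal/mol for the barrier in electronic energy came out 2.5 kcal/mol too high. Then we step across to the alkene hydride. The end lies 2.4 kcal/mol above the start in electronic energy, and the forecast of 3.0 kcal/mol for end minus start in electronic energy ended up 0.6 kcal/mol too high. How deep is the well at the end? One barrier of the step, forward or back, is near the method's error. The thermal terms were taken from the uncorrected potential. In the free energy column we write a barrier of 3.6 kcal/mol in free energy (298 K, one atmosphere, low modes after Grimme), and the free energy of the step at 298 K comes to 2.4 kcal/mol. One last entry goes up beside these. Electronic energies contain no zero-point energy, and a hydrogen moves in this step, and counting zero-point energy, less than one kcal/mol is left of the reverse barrier.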